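`N#CC[N:5]=[N+:8]=[N-:2].C[CH:4]=[CH2:6]`

Read off the structures as drawn, a cyanomethyl group stands on N5 of the azide and a methyl group on C4 of the alkene, and N2 and C6 are the unsubstituted ends of the two molecules: `N#CC[N:5]=[N+:8]=[N-:2].C[CH:4]=[CH2:6]>>C[C@@H:4]1[N:5](CC#N)[N:8]=[N:2][CH2:6]1`. As drawn, from left to right, this step is a 1,3-dipolar cycloaddition of an azide to an alkene.

The azide is a chain of three nitrogen atoms in the order N5, N8, N2. N5 bears the methylene carbon of the cyanomethyl group, and the cyano group lies beyond that carbon, outside the bonds that change. N8, in the middle of the chain, has the formal positive charge, and N2, at its end, the formal negative charge. The alkene is propene: C4 bears the methyl group and one hydrogen, C6 is a methylene end with two hydrogens, and a double bond joins them.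

Two bonds form, N5-C4 and N2-C6. The pairing is the one drawn: the substituted nitrogen N5 is joined to the substituted carbon C4, and the terminal nitrogen N2 to the methylene carbon C6. N5-N8 drops to a single bond, and C4-C6 drops to a single bond. Between N8 and N2 the drawing has a double bond on both sides of the arrow. No atom is lost, and no hydrogen changes its place as drawn. At the saddle point the reacting atoms C4, N5, N8, N2 and C6 form a ring of five atoms.

The product holds one new ring, C4, N5, N8, N2, C6, and the formal charges are gone: N5 now bears the cyanomethyl group, N8 and C4; N8 bears N5 and N2; N2 bears N8 and C6; C6 is a methylene group between N2 and C4; and C4, with its methyl group and hydrogen, is a stereocentre drawn with one configuration.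

B3LYP-D3(BJ)/def2-SVP for energies, geometries and harmonic frequencies alike, ideal gases at 298.15 K and 1 atm each; in this class two molecules meet at the saddle point, and barriers count from the separated molecules. A Gibbs free energy of activation adds to the electronic barrier the changes in zero-point energy, thermal enthalpy and, times minus the temperature, entropy. The barrier goes from 11.7 kcal/mol in electronic energy to 25.4 kcal/mol in free energy: by +13.7 kcal/mol. The entropy term alone comes to +13.0 kcal/mol: at the saddle point two molecules move as one unit, and free motion has turned into vibration. 470 reactions counted for the class: a median correction of +13.9 kcal/mol, four in five between +12.9 kcal/mol and +15.1 kcal/mol; here it lies inside that range. A margin of 1.2 kcal/mol around the electronic barrier plus 13.9 kcal/mol took in at least four in five of these reactions: keep it for a further reaction. Here: 25.6 kcal/mol by the sum, 25.4 kcal/mol by the calculation: 0.2 kcal/mol apart, inside the margin.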